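The bonds that have to be made and broken are read from the labelled reaction `COC(=O)[c:2]1[cH:8][cH:1]oc(=O)[cH:3]1.OC[C:9]#[CH:4]>>COC(=O)[C:2]1=[CH:8][C@@H:1]2OC(=O)[C@H:3]1[CH:4]=[C:9]2CO`. The step drawn here, read from left to right, is a Diels-Alder reaction of a 2-pyrone with an alkyne. Two bonds form, C3-C4 and C1-C9, and each joins a carbon of the pyrone to a carbon of the alkyne. No bond breaks outright; the other changes are changes of bond order. The pyrone is a six-membered ring of five carbons and one oxygen, with a lactone carbonyl group in the ring and a methyl ester group outside it. Its diene unit runs from C3 through C2 and C8 to C1, drawn with double bonds at C3-C2 and C8-C1 and a single bond at C2-C8. C1 bears one hydrogen and is bonded to the ring oxygen. C3 bears one hydrogen and is bonded to the lactone carbonyl carbon. C2 bears the methyl ester group, and C8 bears one hydrogen. In the alkyne, C4 is the terminal carbon with one hydrogen, and C9 bears a hydroxymethyl group. C3-C4 therefore links the carbon next to the ester-bearing C2 to the terminal alkyne carbon, and C1-C9 links the carbon next to the ring oxygen to the carbon with the hydroxymethyl group. C3-C2 drops to a single bond, C8-C1 drops to a single bond, C2-C8 rises to a double bond, and the C4-C9 triple bond drops to a double bond. The product is bicyclic, with C1 and C3 as bridgeheads, each bearing one hydrogen. Three bridges link them: the lactone oxygen and carbonyl carbon, the alkene pair C8 and C2 with the ester group on C2, and the new alkene pair C9 and C4 with the hydroxymethyl group on C9. The geometries come from B3LYP-D3(BJ)/def2-SVP; the barriers, electronic energies in the gas phase, count from the separated molecules. Between B3LYP-D3(BJ)/def2-SVP and ωB97M-V/def2-TZVP this step's barrier moves by +4.8 kcal/mol: from 14.1 kcal/mol to 18.9 kcal/mol. Of its class 163 steps are computed alike: for them that move has a median of +4.7 kcal/mol, and eight of ten lie between +4.0 kcal/mol and +7.1 kcal/mol: this step lies inside that span. The barrier at B3LYP-D3(BJ)/def2-SVP with the class's median added came within 2.4 kcal/mol of the barrier at ωB97M-V/def2-TZVP in eight of ten or more of these steps: allow for as much on a next step of the class. For this step too the sum came within the allowance: 18.8 kcal/mol, 0.1 kcal/mol from its barrier at ωB97M-V/def2-TZVP; with nothing added the two barriers lie 4.8 kcal/mol apart; this step is itself among the 163 steps counted.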